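On seeing `O=C1CO[C@H]2C[C@@H]12` the forecaster thought of the three-membered ring, which it expected to open by an uneven split of its electrons. The reaction to be judged is `O=[C:9]1[C@@H]2[CH2:4][C@@H:2]2[O:8][CH2:6]1>>[O-][C:9]1=[CH:6][O+:8]=[CH:2][C@H]1[CH3:4]`. As drawn, the reactant holds a three-membered carbon ring fused to a five-membered ring that contains the ether oxygen O8 and the carbonyl carbon C9. C2-C4 breaks, C6-H6 breaks, and C4-H6 forms, so that C4 ends as a methyl group. The product `[CH3:4][C@@H]1[CH:2]=[O+:8][CH:6]=[C:9]1[O-]` is drawn with a positive formal charge on O8 and a negative formal charge on the oxygen attached to C9.

The forecaster reasoned that the cleavage would push electron density onto C4 and leave C2 short of electrons. It reasoned that O8 could then share a lone pair with its neighbour C2 and carry the positive charge. A bare carbanion at C4 was expected to have nothing to stabilise it, so the forecaster thought that it would have to take up a proton. Although the C-H next to both C4 and the carbonyl would also be acidic after the cleavage, the forecaster mistakenly judged H6 on C6 to be the only acidic hydrogen within reach. Its removal was expected to leave an enolate at C9.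

Two features were expected to make the climb costly. The forecaster argued that a charge-separated product without any surrounding medium should lie high above the neutral reactant. It reasoned also that the hydrogen would have to cross the ring between two carbons that are not bonded to each other. From both points the forecaster concluded that the barrier would be very high and that the transition state should be late. The forecaster pictured a saddle point in which the ring bond would be largely gone, and it pictured the bond from C6 to the hydrogen as clearly stretched but still present.

The optimised structures come next, beginning with the ring bond. The calculation starts from C2-C4 at 1.49 Å at the reactant end of the path and arrives at C2-C4 at 2.02 Å at the transition state. For this distance, the forecast of 2.25 Å for C2-C4 was 0.23 Å too long. The bond that gives up the hydrogen is found as C6-H6 at 1.11 Å at the reactant end of the path, and the saddle point has C6-H6 at 1.43 Å at the transition state. The forecast of 1.40 Å for C6-H6 was 0.03 Å too short, which counts as a hit. On the receiving side the computed geometry shows C4-H6 at 1.47 Å, against C4-H6 at 1.10 Å at the product end of the path. The saddle point carries a single imaginary frequency of 1605i cm-1. In that mode the hydrogen moves between its two carbons: of the stretching of the three forming and breaking bonds in the imaginary mode, C4-H6 makes up 52%, and of the stretching of the three forming and breaking bonds in the imaginary mode, C6-H6 makes up 47%. For the ring bond, of the stretching of the three forming and breaking bonds in the imaginary mode, C2-C4 makes up 0%.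

The energies follow, and their convention is stated once: barriers are counted from the minimum at the reactant end of the path; unless something else is named they are given in electronic energy, in the gas phase, at B3LYP-D3(BJ)/def2-SVP. The two ends of the path are separated by a reaction energy in electronic energy between the minima at the two ends of the path at B3LYP-D3(BJ)/def2-SVP in the gas phase that comes to 20.4 kcal/mol. The climb to the saddle point comes out as a 68.8 kcal/mol barrier in electronic energy above the minimum at the reactant end of the path at B3LYP-D3(BJ)/def2-SVP in the gas phase. In height, the blind forecast of 58.0 kcal/mol for the barrier in electronic energy above the minimum at the reactant end of the path at B3LYP-D3(BJ)/def2-SVP in the gas phase was 10.8 kcal/mol too low.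

What remains is how far each bond has travelled at the top of the path. Here charges are IAO charges and bond orders are Wiberg bond orders in the IAO basis. The electronic structure has C2-C4 with a bond order of 0.41 at the transition state, and C2-C4 has covered 59% of the way to its product bond order. For the two bonds to the hydrogen, C6-H6 has covered 50% of the way to its product bond order, and C4-H6 has covered 46% of the way to its product bond order. At the transition state, C6-H6 and C4-H6 are about equally far along. The ring oxygen takes part as well, with O8-C2 with a bond order of 1.25 at the transition state. Along the path the bonds change in one stage. On average the three forming and breaking bonds stand at 52% of their change in bond order at the transition state. On the position of the saddle point along the path, the blind forecast that the transition state would be late does not hold: the transition state is central. On the same geometries the more reliable ωB97M-V/def2-TZVP gives this step a reaction energy of +29.5 kcal/mol.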